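In `COC1C[N:3]([CH3:7])C1>>COC1C[NH+:3]([CH2-:7])C1` the bond to make is N3-H7 and the bond to break is C7-H7. The class of this step gathers steps that start from one molecule, drawn from two public data sets and recomputed alike, in each of which, as here, a hydrogen-nitrogen bond forms and a carbon-hydrogen bond breaks. Of a structure only the changing bonds, and which of them have an atom in common, decide on membership; 9 non-hydrogen atoms is the largest member's size.

What is the starting molecule? It is an azetidine, a saturated four-membered ring of three carbons and one nitrogen, with N3 as the ring nitrogen. A methoxy group stands on the ring carbon across from N3, and the two ring carbons between them are methylene groups. The molecule is neutral as drawn, with no formal charge on any atom.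

What sits at the reacting atoms? N3 is a tertiary amine nitrogen: it has bonds to the two ring methylene carbons and to C7, and it bears no hydrogen. C7 is the carbon of the methyl group on that nitrogen, and H7 is one of its three hydrogens.

Between which atoms does H7 pass? N3 and C7 are directly bonded, so H7 passes from a carbon to the nitrogen next to it.

What is new in the product? N3 now bears the former H7 and a formal positive charge, and C7, left with two hydrogens, bears a formal negative charge. This is an ammonium ylide, with the opposite charges on bonded atoms.

Electronic energies in the gas phase, barriers from the minimum at the reactant end of the path; both levels on geometries from B3LYP-D3(BJ)/def2-SVP. 81.8 kcal/mol at B3LYP/def2-SVP, 81.5 kcal/mol at B3LYP-D3(BJ)/def2-SVP: this step's barrier moves by -0.3 kcal/mol between the two. Of its class 223 steps are computed alike: for them that move has a median of -0.2 kcal/mol, and eight of ten lie between -0.6 kcal/mol and +0.2 kcal/mol: this step lies inside that span. In the median the class hardly moves, by -0.2 kcal/mol: what matters is the allowance; what carries over to a next step computed alike is the barrier at B3LYP/def2-SVP plus the class's median, with an allowance of 0.4 kcal/mol, as an estimate of the barrier at B3LYP-D3(BJ)/def2-SVP: eight of ten or more of the counted steps lay inside. Taken as it is, this step's barrier at B3LYP/def2-SVP misses the one at B3LYP-D3(BJ)/def2-SVP by 0.3 kcal/mol; adding the median gives 81.6 kcal/mol and leaves 0.1 kcal/mol: within the allowance. The 223 steps counted include this step.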